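`COC(=O)c1ccc(/[CH:3]=[CH:1]\[CH2:4][O:5][C:9]#[N:2])cc1`

Study notes, read the drawing before anything else. On the left, C3 carries the aryl ring with its methyl ester para to the chain, and C3 is double-bonded to C1. C4 is a methylene end bonded to C1 and to O5. O5 carries the cyano group, with C9 attached to O5 and N2 at the far end.

The step as drawn: `COC(=O)c1ccc(/[CH:3]=[CH:1]\[CH2:4][O:5][C:9]#[N:2])cc1>>COC(=O)c1ccc([C@@H:3]([CH:1]=[CH2:4])[N:2]=[C:9]=[O:5])cc1`

The step drawn here, read from left to right, is a [3,3]-sigmatropic rearrangement of an allylic cyanate or thiocyanate to an isocyanate or isothiocyanate.

N2-C3 forms and O5-C4 breaks. In the drawing, C1-C3 drops to a single bond and C9-N2 drops from a triple to a double bond, while C4-C1 and C9-O5 each rise to a double bond. At the transition state the reacting atoms form a ring of six atoms.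

From these structures the forecaster expected a single transition state with no intermediate. It reasoned that the cyclic electron shift would keep C9 bonded to both O5 and N2. The forecaster argued that the cyanate oxygen should be an excellent leaving group. It expected the aryl ring on C3 to stabilize positive charge on the allyl fragment as O5-C4 stretched. The forecaster concluded that O5-C4 should run ahead of N2-C3. It reasoned that a strongly downhill change from cyanate to isocyanate should give an early transition state. The forecaster guessed a value for the barrier, and it reasoned from the aryl ring on C3.

Now the path itself. What follows is electronic energy at B3LYP-D3(BJ)/def2-SVP in the gas phase wherever nothing else is named, with each barrier counted from the minimum at the reactant end of the path. For the bonds, the bond orders are of Wiberg's kind, in the IAO basis and the charges are IAO charges.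

The atoms to watch are N2, C3, O5 and C4. At 1% of the stretch of the path in which the bonds change the electronic energy at B3LYP-D3(BJ)/def2-SVP in the gas phase is 5.9 kcal/mol above the minimum at the reactant end of the path, with N2-C3 at 2.86 Å (bond order 0.01), O5-C4 at 1.54 Å (0.78).

Where does the transition state lie? The transition state comes at 30% of the stretch of the path in which the bonds change. The blind forecast that the transition state would be early holds: the two forming and breaking bonds have made 38% of their change in bond order at the transition state, on average: by that measure (under 40% early, over 60% late) it is early; where it lies on the way, in per cent of the stretch, is another measure.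

Do the two bonds change together or one after the other? The blind forecast that O5-C4 would change before N2-C3 along the path holds: along the path O5-C4 changes before N2-C3. In numbers, O5-C4 reaches half of its change at 24% of the stretch of the path in which the bonds change, and N2-C3 reaches half of its change at 65% of that stretch.

How many stages does the path have? The blind forecast that the path would run in one stage holds: the path has a single stage.

How high is the climb to the transition state? The calculation gives a barrier of 18.8 kcal/mol in electronic energy above the minimum at the reactant end of the path at ωB97M-V/def2-TZVP//B3LYP-D3(BJ)/def2-SVP in the gas phase. The same climb also comes out as a barrier of 13.8 kcal/mol in electronic energy above the minimum at the reactant end of the path at B3LYP-D3(BJ)/def2-SVP in the gas phase. The blind forecast of 24.0 kcal/mol for the barrier in electronic energy above the minimum at the reactant end of the path at B3LYP-D3(BJ)/def2-SVP in the gas phase was 10.2 kcal/mol too high.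

Back to N2-C3 and O5-C4 on the far side of the transition state. At 76% of the stretch of the path in which the bonds change the electronic energy at B3LYP-D3(BJ)/def2-SVP in the gas phase is 1.9 kcal/mol below the minimum at the reactant end of the path, with N2-C3 at 1.81 Å (bond order 0.66), O5-C4 at 2.62 Å (0.04).

The point at 76% of that stretch is not the path's end: its energy stands 26.6 kcal/mol above the minimum at the product end of the path. The whole step has a -28.5 kcal/mol reaction energy in electronic energy between the minima at the two ends of the path at B3LYP-D3(BJ)/def2-SVP in the gas phase.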